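`CS/[CH:9]=[CH:1]/[C:4](C)=[CH2:3].N#C[C:8]#[CH:2]`

A methylthio group and one hydrogen sit on C9, one end of the diene `CS/[CH:9]=[CH:1]/[C:4](C)=[CH2:3]`. The other end of this diene, C3, is a methylene carbon, and its neighbour C4 carries a methyl group. C1, between C9 and C4, carries one hydrogen. The partner is cyanoacetylene, `N#C[C:8]#[CH:2]`, in which C2 and C8 share a triple bond; C8 carries the cyano group and C2 carries one hydrogen. As drawn, two bonds form in the reaction: C3 joins C2 in the new bond C3-C2, and C9 joins C8 in the new bond C9-C8. In the same step, C1-C9 drops to a single bond, C3-C4 drops to a single bond, C4-C1 rises to a double bond, and C2-C8 drops to a double bond. The product `CS[C@@H:9]1[CH:1]=[C:4](C)[CH2:3][CH:2]=[C:8]1C#N` contains a new ring of six carbon atoms. In this ring, C9 now bears the methylthio group and one hydrogen as a saturated carbon, C3 is a methylene carbon between C4 and C2, and C2 keeps one hydrogen on the new ring double bond to C8.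

As drawn, this reaction is a Diels-Alder reaction with an alkyne as the dienophile; a card (a summary in numbers, counted over reactions of one class) of that class is counted over 36 such reactions that we have computed ourselves; without exception they pair cyanoacetylene or dicyanoacetylene with a cyclopentadiene or a furan that bears one group, or with a 1,3-butadiene that bears one or two groups; in all they have 10 to 11 non-hydrogen atoms. Measured from the separated molecules, every barrier here is an electronic energy at ωB97M-V/def2-TZVP//B3LYP-D3(BJ)/def2-SVP in the gas phase. The barriers on the card centre on a median of 17.5 kcal/mol and, for eight of ten, stay between 15.7 kcal/mol and 22.2 kcal/mol. Estimating each member by the median of all the others gives a mean absolute error of 2.0 kcal/mol, and 64% of the members come out within two kcal/mol. Without this reaction in the count the card's median, its estimate, is 17.5 kcal/mol. The calculation on this reaction itself puts the barrier at 16.7 kcal/mol. That lies inside the span of the card's middle eight tenths. The estimate stands 0.8 kcal/mol too high, which is smaller than the 2.0 kcal/mol that the card errs by on the mean. Of the two forming bonds the card counts, in each reaction, the shorter and the longer; at the saddle point, for the shorter forming bond (C3-C2 here) the card's middle eight tenths run from 1.97 Å to 2.21 Å, the card's estimate is 2.07 Å, the calculated length 2.02 Å; for the longer forming bond (C9-C8 here) the card's middle eight tenths run from 2.37 Å to 2.76 Å, the card's estimate is 2.50 Å, the calculated length 2.86 Å.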